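Take nothing on trust and start from the drawing: `C[C:5](=O)[O:1]/[C:2](C)=[CH:6]\[C:9](c1ccncc1)=[O:8]>>C[C:5](=O)[O:8]/[C:9](c1ccncc1)=[CH:6]\[C:2](C)=[O:1]`. C5 carries a methyl group and a carbonyl oxygen, and on the left it is bound to O1. O1 sits on C2, which also bears a methyl group. C2 is joined by a double bond to C6, a carbon with one hydrogen, and C6 is bound to C9. C9 bears the pyridine ring and the carbonyl oxygen O8.

As drawn, from left to right, this step is a 1,5-shift of an acyl group between the two oxygens of an enol ester of a 1,3-dicarbonyl compound.

O8-C5 forms and O1-C5 breaks. On the chain between them, C9-C6 rises to a double bond and C2-O1 rises to a double bond, while O8-C9 drops to a single bond and C6-C2 drops to a single bond. The pyridine ring stays on C9 and the methyl group stays on C2.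

From the structures one would expect C5 to be passed from O1 to O8 within the one molecule. The forecaster reasoned that the two ends should lie close in energy, so the transition state should be central. It reasoned that O8 would attack C5 first and that O1-C5 would lengthen only then. The forecaster pictured a tetrahedral-like region at C5, which would make the path run in two stages. The forecaster argued that breaking a carbon-oxygen bond and partly losing the enol conjugation would cost energy, and that this cost should fix the height of the barrier.

Now to the calculation. The level is B3LYP-D3(BJ)/def2-SVP in the gas phase and the energies are given in electronic energy, unless something else is named; a barrier is counted from the minimum at the reactant end of the path. The bond orders are of Wiberg's kind, in the IAO basis.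

What do O8-C5 and O1-C5 look like close to the reactant side? 3% into the stretch of the path in which the bonds change, the electronic energy at B3LYP-D3(BJ)/def2-SVP in the gas phase stands at 2.4 kcal/mol above the minimum at the reactant end of the path; O8-C5 is 2.34 Å long (bond order 0.06), O1-C5 is 1.42 Å long (0.90).

Where does the transition state lie? The transition state comes at 53% of the stretch of the path in which the bonds change. And O8-C5 and O1-C5 at that point? 53% into the stretch of the path in which the bonds change, the electronic energy at B3LYP-D3(BJ)/def2-SVP in the gas phase stands at 12.0 kcal/mol above the minimum at the reactant end of the path; O8-C5 is 1.75 Å long (bond order 0.46), O1-C5 is 1.75 Å long (0.46). The blind forecast that the transition state would be central holds: judged by how far the bond changes have come, the transition state is central.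

How high is this barrier, then? The calculation finds a barrier in electronic energy above the minimum at the reactant end of the path at B3LYP-D3(BJ)/def2-SVP in the gas phase that comes to 12.0 kcal/mol. Beside it stands a barrier in electronic energy above the minimum at the reactant end of the path at ωB97M-V/def2-TZVP//B3LYP-D3(BJ)/def2-SVP in the gas phase that comes to 13.8 kcal/mol. On the height itself, the blind forecast of 27.0 kcal/mol for the barrier in electronic energy above the minimum at the reactant end of the path at B3LYP-D3(BJ)/def2-SVP in the gas phase came out 15.0 kcal/mol too high.

Which moves first, O8-C5 or O1-C5? The blind forecast that O8-C5 would change before O1-C5 along the path does not hold: along the path O1-C5 and O8-C5 change together. Bond by bond, O8-C5 is half changed at 54% of the stretch of the path in which the bonds change, and O1-C5 is half changed at 51% of that stretch.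

How many stages does the path have? The blind forecast that the path would run in two stages does not hold: along the path the bonds change in one stage.

What is left of O1-C5 close to the other side, and how firm is O8-C5? 99% into the stretch of the path in which the bonds change, the electronic energy at B3LYP-D3(BJ)/def2-SVP in the gas phase stands at 2.2 kcal/mol above the minimum at the reactant end of the path; O8-C5 is 1.42 Å long (bond order 0.89), O1-C5 is 2.38 Å long (0.06). The point at 99% of that stretch is not the path's end: its energy stands 2.2 kcal/mol above the minimum at the product end of the path. Then comes a reaction energy in electronic energy between the minima at the two ends of the path at B3LYP-D3(BJ)/def2-SVP in the gas phase that comes to 0.0 kcal/mol.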